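Look at the two reactions as drawn before you think about any energy. The first is `C/[N+:1]([CH2-:7])=[CH:8]/C#N.N#C[C:6]#[CH:5]>>C[N:1]1[CH2:7][CH:5]=[C:6](C#N)[C@H:8]1C#N` and the second is `C/[N+:1]([CH2-:7])=[CH:8]/C#N.Cl[C:6]#[CH:5]>>C[N:1]1[CH2:7][CH:5]=[C:6](Cl)[C@H:8]1C#N`. The ylide `[CH2-:7]/[N+:1](C)=[CH:8]\C#N` is the same in both: a bare methylene end at C7, a methyl group on N1, and a cyano group on C8. What is changed? Only the group on C6 of the alkyne, cyano in `[CH:5]#[C:6]C#N` and chloro in `[CH:5]#[C:6]Cl`. That group sits directly on a reacting atom. C8-C6 forms and C7-C5 forms, and the product holds a five-membered ring.

What would you guess from the drawings alone? The forecaster reasoned that the reaction depends mainly on how well the alkyne takes up electron density from the ylide. It thought that a conjugated cyano group would make the alkyne a stronger taker of that density and would steady the negative charge growing on C6. Chlorine, the forecaster argued, pulls through the single bond but pushes back with its lone pairs, so it expected a weaker effect there. The forecaster judged the two groups to be alike in size and expected the difference to be electronic. The cyano member should then have the lower barrier, with a gap of several units.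

A word on conventions: energies are given in electronic energy at ωB97M-V/def2-TZVP//B3LYP-D3(BJ)/def2-SVP in the gas phase, unless something else is named, and a barrier is counted from the separated molecules. As to which member: the blind forecast that the cyano member would have the lower barrier holds: the barrier in electronic energy above the separated molecules at ωB97M-V/def2-TZVP//B3LYP-D3(BJ)/def2-SVP in the gas phase for the cyano member, 0.2 kcal/mol, is lower than that for the chloro member, 3.7 kcal/mol. Put as a difference, the barrier in electronic energy above the separated molecules at ωB97M-V/def2-TZVP//B3LYP-D3(BJ)/def2-SVP in the gas phase of the chloro member lies 3.5 kcal/mol above that of the cyano member. On the size of that gap, the blind forecast of 4.0 kcal/mol for the gap by which the cyano member would lie below the other, both barriers taken in electronic energy above the separated molecules at ωB97M-V/def2-TZVP//B3LYP-D3(BJ)/def2-SVP in the gas phase, came out 0.5 kcal/mol too large, which counts as a hit.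

Now go to the transition states, and begin at the bond that carries the changed group. For this bond the optimised structures say that C8-C6 at the transition state of the cyano member, 2.70 Å, is longer than that bond at the transition state of the chloro member, 2.52 Å. At the other forming bond, C7-C5 at the transition state of the chloro member, 2.44 Å, is longer than that bond at the transition state of the cyano member, 2.33 Å. How far have these bonds come? Note that the bond orders are of Wiberg's kind, in the IAO basis, at B3LYP-D3(BJ)/def2-SVP. By that count the mean share of their change in bond order that the two forming bonds have made at the transition state of the cyano member, 17%, and that at the transition state of the chloro member, 20%, are about the same, and the transition state is early in both members. How evenly do the bonds change? Here the synchronicity at the transition state of the chloro member, 0.92, is larger than that at the transition state of the cyano member, 0.68, and at the transition state of the chloro member, C7-C5 and C8-C6 are about equally far along. Where does each step end? In the calculation the reaction energy in electronic energy between the separate, relaxed molecules of the two sides at ωB97M-V/def2-TZVP//B3LYP-D3(BJ)/def2-SVP in the gas phase for the cyano member, -78.1 kcal/mol, is higher than that for the chloro member, -82.6 kcal/mol. And the C8-C6 distance beside the barrier?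

In this pair the lower barrier in electronic energy above the separated molecules at ωB97M-V/def2-TZVP//B3LYP-D3(BJ)/def2-SVP in the gas phase goes with the longer C8-C6 distance at the transition state.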